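The reactant `[H]/N=[C:2](/C)[C:5](C)(C)[C:9]#[N:1]` carries three kinds of group around its quaternary carbon C5: two methyl groups, the cyano group made of C9 and N1, and the imine carbon C2. C2 itself bears a methyl group and is doubly bonded to a nitrogen that holds one hydrogen. In the product `[H]/N=[C:2](/C)[N:1]=[C:9]=[C:5](C)C` the same imine carbon sits on N1, and C5, C9 and N1 stand in a cumulated chain. Setting the two drawings side by side gives the list of changes. C2-N1 forms. C5-C2 breaks. C5-C9 rises to a double bond, and C9-N1 drops to a double bond. The four atoms C2, C5, C9 and N1 make up a ring of four atoms at the saddle point, so the imine carbon is handed from one terminus of the cyano-bearing unit to the other.

What would one expect from the structures alone? The forecaster reasoned that a shift of a carbon over a four-centre array with four electrons in play should be electronically unfavourable. It thought that the imine nitrogen could lend some electron density to C2, so that C2 could tolerate partial positive character. The forecaster judged the two sides to be roughly balanced in energy, and it concluded that the barrier would be high. For the geometry, the forecaster argued that the cumulated chain should gain stabilisation only once C5 releases C2. The new bond to the linear nitrogen was thought to need less development, so the breaking bond was expected to be long and further along than the forming one.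

The geometry of the saddle point comes next. The calculation gives lengths of 2.12 Å for C2-N1 and 2.39 Å for C5-C2 at the transition state. On the forming bond: the forecast of 1.95 Å for C2-N1 was 0.17 Å too short. On the breaking bond: the forecast of 2.15 Å for C5-C2 was 0.24 Å too short.

Distances alone do not tell how much bonding remains, and for that a definition is needed: by bond order is meant the Wiberg bond order in the IAO basis, by charge the IAO charge, at B3LYP-D3(BJ)/def2-SVP on the data set's geometries. The calculation finds C2-N1 with a bond order of 0.24 at the transition state and C5-C2 with a bond order of 0.19. On how far each has come: C2-N1 has made 22% of its change in bond order, and C5-C2 has made 82% of its change in bond order. On the two changing bonds: the blind forecast that C5-C2 would be further along than C2-N1 at the transition state holds: at the transition state, C5-C2 is further along than C2-N1. The chain that stays bonded throughout shows C5-C9 with a bond order of 1.31 at the transition state and C9-N1 with a bond order of 2.26. Where does the charge sit in the four-membered ring? The calculation places C2 with a charge of 0.34 e, beside C5 with a charge of -0.15 e and N1 with a charge of -0.36 e. As for the position of the saddle point between the two sides, on average the two forming and breaking bonds stand at 52% of their change in bond order, and the transition state is central.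

Only now does the question of energy arise, and its convention has to be fixed: the level is B3LYP-D3/TZVP in the gas phase and the energies are given in electronic energy, unless something else is named; a barrier is counted from the reactant as the data set optimised it on its own. Bond orders and charges are ours, at B3LYP-D3(BJ)/def2-SVP on the geometries of the RGD1 data set; the energies are that set's own, at B3LYP-D3/TZVP; the set assigned the saddle point to this reaction with a trained classifier, and it reports no path followed from it at a DFT level. For the forward direction the calculation gives a barrier in electronic energy at B3LYP-D3/TZVP in the gas phase (above the reactant as the data set optimised it on its own) that comes to 74.2 kcal/mol. On the height of the barrier: the blind forecast of 48.0 kcal/mol for the barrier in electronic energy at B3LYP-D3/TZVP in the gas phase (above the reactant as the data set optimised it on its own) was 26.2 kcal/mol too low. Comparing the two sides, the calculation gives an 18.9 kcal/mol reaction energy in electronic energy at B3LYP-D3/TZVP in the gas phase (between the molecules of the two sides, each as the data set optimised it on its own). At this level, the reaction is more uphill than the forecaster's guess of two roughly balanced sides. For the way back from the product the calculation gives a reverse barrier of 55.3 kcal/mol in electronic energy at B3LYP-D3/TZVP in the gas phase (above the product as the data set optimised it on its own).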